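`C[CH:8](C)[C@@H:2]1[CH2:4][C@@H:5]([CH3:7])[CH2:6][CH2:3][C@@H:9]1[O:1]CC(=O)N1CCN(c2ncccc2C(=O)N2CCC[C@@H]2C(N)=O)CC1`

The rings first. A cyclohexane hangs through its ether oxygen O1 and a carbonyl-bearing linker on a piperazine nitrogen. The opposite piperazine nitrogen sits on a pyridine, at the carbon beside the ring nitrogen. The neighbouring pyridine carbon carries a carbonyl that ends on the nitrogen of a pyrrolidine, and that pyrrolidine has a primary amide on the carbon next to its nitrogen. Here is the whole thing: `C[CH:8](C)[C@@H:2]1[CH2:4][C@@H:5]([CH3:7])[CH2:6][CH2:3][C@@H:9]1[O:1]CC(=O)N1CCN(c2ncccc2C(=O)N2CCC[C@@H]2C(N)=O)CC1`.

The neural network potential OrbMol v2 gave both energies and geometries. Today's question concerns only the cyclohexane at the far end.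

The step is a cyclohexane ring moving out of its chair. The atoms to watch are the ring carbons C5-C6-C3-C9-C2-C4, and the loop closes with a bond from C4 back to C5. C5 carries the methyl C7, C9 carries O1 with the linker and everything behind it, and C2, next to C9, carries the isopropyl group through C8. C6, C3 and C4 are bare methylene carbons. The piperazine, pyridine and pyrrolidine lie outside the moving part and ride along on O1.

The drawing fixes the stereocentres, but which way do C7, O1 and C8 point from the ring in the chair? What shape does the ring reach at the end? What happens to its pucker along the way? And what does the trip cost?

C7 on C5 is axial, O1 on C9 is axial and C8 on C2 is equatorial in the starting chair. O1 and C8 sit on neighbouring ring carbons, C9 and C2. Whether this chair is the lower of the two was not computed. The ring atoms stay bonded in the same order throughout. A chair stands at the start and a twist-boat at the end. At the top of the barrier the total pucker of the ring comes to 0.55 Å; it is 0.56 Å in the chair and 0.79 Å in the twist-boat.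

Barriers start from the first minimum, as gas-phase electronic energy. The step out of the chair costs a barrier of 11.0 kcal/mol. A single initial conformer stands behind the barrier. The twist-boat sits behind a barrier of 8.1 kcal/mol for the way back. Counted from the start, the final form is 2.9 kcal/mol higher. The potential was fitted to ωB97M-V/def2-TZVPD. The stereocentres at C2, C5 and C9 stay as drawn at the end. Other ways out of this chair, and the other chair, were not computed.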